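Start with what sits on the reacting atoms, in the reaction as drawn: `CC/[CH:1]=[N+:9](/C)[CH2-:6].C[CH:3]=[CH2:5]>>CC[C@H:1]1[N:9](C)[CH2:6][C@@H:3](C)[CH2:5]1`. C1 carries an ethyl group and one hydrogen, and it is double-bonded to N9. N9 holds a formal plus charge and a methyl group. C6, the other carbon on N9, is a bare methylene end with a formal minus charge. On the alkene, C3 carries a methyl group and one hydrogen, while C5 is a plain methylene end.

Now read across the arrow. C1-C5 forms and C6-C3 forms. C1-N9 drops to a single bond, and C5-C3 drops to a single bond. C1 and C6 both stay on N9, so the nitrogen ends up in the new ring with those two carbons on either side of it. The product is a ring of five atoms with one nitrogen in it. The ethyl group stays on C1 and the methyl group stays on C3, so the two substituted ring carbons have C5 between them, and C6 is the plain ring carbon next to N9.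

The step drawn here, read from left to right, is a 1,3-dipolar cycloaddition of an azomethine ylide to an alkene. The path followed here is the exo one, and at its transition state the reacting atoms form a ring of five.

What follows is electronic energy at B3LYP-D3(BJ)/def2-SVP in the gas phase, with each barrier counted from the complex of the two partners, wherever nothing else is named. The charges are IAO charges and the bond orders are of Wiberg's kind, in the IAO basis.

Look at C1-C5 and C6-C3. At 25% of the stretch of the path in which the bonds change, the electronic energy at B3LYP-D3(BJ)/def2-SVP in the gas phase is 3.0 kcal/mol above the complex of the two partners, with C1-C5 at 2.54 Å (bond order 0.19), C6-C3 at 2.59 Å (0.19).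

Where does the transition state lie? The transition state is reached at 32% of the stretch of the path in which the bonds change. The two forming bonds have made 23% of their change in bond order at the transition state, on average: by that measure (under 40% early, over 60% late) it is early; where it lies on the way, in per cent of the stretch, is another measure.

How high is that point? The calculation gives a barrier of 3.3 kcal/mol at B3LYP-D3(BJ)/def2-SVP in the gas phase, in electronic energy, above the complex of the two partners. Alongside it stands a barrier of 5.0 kcal/mol at ωB97M-V/def2-TZVP//B3LYP-D3(BJ)/def2-SVP in the gas phase, in electronic energy, above the complex of the two partners.

Which of the two new bonds has come further at the transition state? C1-C5 and C6-C3 are about equally far along at the transition state.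

And over the whole stretch, do C1-C5 and C6-C3 change together or one after the other? Along the path C1-C5 and C6-C3 change together. As for the shape of the path, along the path the bonds change in one stage.

Where does each new bond reach the middle of its change? C1-C5 is half changed at 52% of the stretch of the path in which the bonds change, and C6-C3 is half changed at 52% of that stretch.

Look once more at C1-C5 and C6-C3. At 96% of the stretch of the path in which the bonds change, the electronic energy at B3LYP-D3(BJ)/def2-SVP in the gas phase is 48.0 kcal/mol below the complex of the two partners, with C1-C5 at 1.70 Å (bond order 0.93), C6-C3 at 1.70 Å (0.92).

From the point at 96% of that stretch the energy has 12.7 kcal/mol yet to fall to the minimum at the product end of the path. The calculation gives a reaction energy of -60.7 kcal/mol at B3LYP-D3(BJ)/def2-SVP in the gas phase, in electronic energy, between the minima at the two ends of the path.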